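On seeing `C[C@@H:7](c1ccoc1)[OH:8].C1CC[C:2](=[O:3])C1>>C[C:7](c1ccoc1)=[O:8].C1CC[CH:2]([OH:3])C1`, the forecaster reasoned that both hydrogens should pass to the carbonyl group in a single motion. The step drawn here, read from left to right, is an uncatalysed transfer of two hydrogens from an alcohol to a carbonyl group. Partner A is `C[C@H:7]([OH:8])c1ccoc1`, which bears H8, H7, C7 and O8, and partner B is `[O:3]=[C:2]1CCCC1`, which bears C2 and O3.

The drawing fixes the atoms involved. C7 carries a methyl group, a furyl ring, O8 and H7, and O8 carries H8. Partner B is a ketone with its carbonyl group in a five-membered ring. C2 is the carbonyl carbon, double-bonded to O3. Across the arrow, H7-C7 and O8-H8 break. H7-C2 and H8-O3 form. C7-O8 rises to a double bond, and C2-O3 drops to a single bond.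

The forecaster judged that the substituents should help only slightly. It expected the furyl ring to ease the stretching of H7-C7. The forecaster reasoned that the step should be close to thermoneutral. The forecaster thought the passage of the proton between the two oxygens should be cheap. It reasoned that the shift of the hydride between the two carbons should demand costly reorganization of the cyclic arrangement. The forecaster concluded that this shift should fix the height of the barrier. The forecaster reasoned that a nearly thermoneutral step of symmetric character should have a central transition state. It expected H8-O3 to stand between a weak contact and a covalent bond at that point. It expected H7-C7 to be clearly stretched there.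

The height of the barrier is the place to begin with the calculation. The level is ωB97M-V/def2-TZVP//B3LYP-D3(BJ)/def2-SVP in the gas phase and the energies are given in electronic energy with zero-point energy, unless something else is named; a barrier is counted from the complex of the two partners. A first view of the cost comes from taking the transition state apart into its two partners. The electronic distortion energy of partner A at B3LYP-D3(BJ)/def2-SVP in the gas phase, 46.6 kcal/mol, is larger than that of partner B, 17.4 kcal/mol. The next question is the height above the complex of the two partners, taken across several methods. With the saddle point and the minima on both sides kept as optimised at B3LYP-D3(BJ)/def2-SVP, the barrier in electronic energy with zero-point energy above the complex of the two partners in the gas phase comes to 27.8 kcal/mol at B3LYP-D3(BJ)/def2-SVP, 30.5 kcal/mol at B3LYP-D3(BJ)/6-31G(d), 32.7 kcal/mol at M06-2X/6-311+G(d,p), 24.9 kcal/mol at PBE0-D3(BJ)/def2-SVP and 33.4 kcal/mol at ωB97M-V/def2-TZVP. The blind forecast of 38.0 kcal/mol for the barrier in electronic energy with zero-point energy above the complex of the two partners at ωB97M-V/def2-TZVP//B3LYP-D3(BJ)/def2-SVP in the gas phase lies 4.6 kcal/mol over the calculated value.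

The look of the transition state comes next, and the question of how far each bond has come needs a convention. Here bond orders are Wiberg bond orders in the IAO basis and charges are IAO charges, at B3LYP-D3(BJ)/def2-SVP. On the forming side, the bond order of H7-C2 at the transition state, 0.46, and that of H8-O3, 0.42, are about the same. On the breaking side, the bond order of H7-C7 at the transition state, 0.44, and that of O8-H8, 0.45, are about the same. Set against the change from end to end, on average the four forming and breaking bonds stand at 50% of their change in bond order at the transition state, with a synchronicity of 0.99 at the transition state. The blind forecast that the transition state would be central holds: this is a central transition state. At the transition state, H7-C2, H8-O3, H7-C7 and O8-H8 are about equally far along, and along the path the bonds change in one stage.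

The lengths of the changing bonds remain. At O3, the optimised structures have H8-O3 measuring 0.98 Å at the product end of the path and H8-O3 measuring 1.21 Å at the transition state. The forecast of 1.22 Å for H8-O3 is 0.01 Å longer than the calculated value and counts as a hit. At the two other positions, the optimised structure has H7-C2 measuring 1.33 Å and O8-H8 measuring 1.18 Å. At C7, the optimised structures have H7-C7 measuring 1.11 Å at the reactant end of the path and H7-C7 measuring 1.35 Å at the transition state. The forecast of 1.36 Å for H7-C7 is 0.01 Å longer than the calculated value and counts as a hit.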